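`COC(=O)[C:7]#[N+:1][N-:6]C.C1COC([C:9]#[N:5])O1`

Two bonds have to be made in this step, C7-N5 and N6-C9, and no bond has to be broken outright: can you find those atoms in the drawing? Here is the reaction: `COC(=O)[C:7]#[N+:1][N-:6]C.C1COC([C:9]#[N:5])O1>>COC(=O)[c:7]1[n:1][n:6](C)[c:9](C2OCCO2)[n:5]1`. As drawn, from left to right, this step is a 1,3-dipolar cycloaddition of a nitrile imine to a nitrile.

What stands on the left? You have two molecules. The first is an open chain with C7, N1 and N6 in a row. C7 is joined to N1 by a triple bond and N1 to N6 by a single bond; N1 carries a formal positive charge and N6 a formal negative charge. What sits at the ends of that row? C7 bears a methyl ester group, attached through its carbonyl carbon, and N6 bears a methyl group. N1 bears no group beyond its two neighbours.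

The second molecule has a triple bond between C9 and N5. N5 carries nothing further. C9 is attached to a five-membered dioxolane ring, at the ring carbon bonded to both oxygens.

And the right side? You find one neutral molecule, a triazole, whose five-membered ring consists of C7, N1, N6, C9 and N5. The triple bonds C7-N1 and N5-C9 of the left side are ring bonds here, and the formal charges on N1 and N6 are gone.

One set of geometries, optimised at B3LYP-D3(BJ)/def2-SVP, serves both levels; each reaction energy is taken between the separate, relaxed molecules of the two sides; electronic energies in the gas phase are used throughout. This step's reaction energy reads -87.4 kcal/mol at B3LYP-D3(BJ)/def2-SVP and -77.5 kcal/mol at B3LYP-D3(BJ)/def2-TZVP; the shift is +9.9 kcal/mol. Within the class, over 63 counted steps, the same change of level shifts the reaction energy by +9.2 kcal/mol in the median, by +8.1 kcal/mol to +10.5 kcal/mol in eight of ten; this step is among those counted and lies inside that span. With a further step of this class in hand, add 9.2 kcal/mol to its reaction energy at B3LYP-D3(BJ)/def2-SVP to estimate the one at B3LYP-D3(BJ)/def2-TZVP, give or take 1.3 kcal/mol, that span's farthest reach from its median; such a margin covers the move from one level to the other and says nothing of the error left at the second. Applied to this step, the rule turns -87.4 kcal/mol into -78.2 kcal/mol (plus 9.2 kcal/mol); the value computed at B3LYP-D3(BJ)/def2-TZVP is -77.5 kcal/mol; 0.7 kcal/mol apart, inside the margin.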